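The drawing `C=C[C:8]#[N+:3][O-:2].C1COC([C:6]#[N:7])O1>>C=C[c:8]1[n:3][o:2][c:6](C2OCCO2)[n:7]1` puts a vinyl group on C8 of the nitrile oxide and a dioxolane ring on C6 of the cyano group. The step drawn here, read from left to right, is a 1,3-dipolar cycloaddition of a nitrile oxide to a cyano group. On the left stand two molecules. One, `C=C[C:8]#[N+:3][O-:2]`, is a short open chain: the vinyl group, then C8 joined by a triple bond to N3, which bears a formal positive charge, and O2 at the end of the chain with a formal negative charge. The other, `[N:7]#[C:6]C1OCCO1`, has its cyano carbon C6 attached to the ring carbon that lies between the two oxygens of the dioxolane; N7 closes the cyano group, joined to C6 by a triple bond and carrying no substituent. On the right stands one molecule, `C=C[c:8]1[n:3][o:2][c:6](C2OCCO2)[n:7]1`, with a new five-membered ring made of C8, N3, O2, C6 and N7. Two bonds are new: C8-N7 forms, and O2-C6 forms. No bond is lost outright. C8-N3 drops to a double bond, and N7-C6 drops to a double bond. The formal charges on N3 and O2 are gone in the product. Throughout this class two molecules become one; the geometries, the harmonic frequencies and the energies all come from one level, B3LYP-D3(BJ)/def2-SVP in the gas phase; for both reaction energies the reactant side's energy is taken off the product side's: a difference between the separate, relaxed molecules of the two sides. For this step the calculation gives a reaction energy of -57.8 kcal/mol in electronic energy and of -53.4 kcal/mol with zero-point energy: its correction is +4.4 kcal/mol. Every vibration keeps some energy even at absolute zero, its zero-point energy; two molecules end as one, so free motion has turned into further vibrations, and the product side holds more zero-point energy. Over all 22,029 computed steps in which two molecules become one, whatever their class, none larger than 28 non-hydrogen atoms, the corrections centre on a median of +4.5 kcal/mol, with four in five between +3.4 kcal/mol and +5.6 kcal/mol; without a class to go by, the estimate is the electronic reaction energy plus 4.5 kcal/mol, give or take 1.1 kcal/mol. That margin comes from the classes counted, most of them cycloadditions, and holds less often outside them. In this class by itself 66 steps are counted: a median correction of +4.1 kcal/mol, with four in five from +3.7 kcal/mol to +5.3 kcal/mol; this step's own correction lies inside that range. For a further step of the class: add 4.1 kcal/mol to its electronic reaction energy to obtain the one with zero-point energy; margin 1.2 kcal/mol (how far that range reaches from its median); neither margin says how accurate a reaction energy is at this level: each measures the spread of the correction. For this step the count of molecules alone leads to -53.3 kcal/mol, the calculation to -53.4 kcal/mol: a gap of 0.1 kcal/mol, inside the count's margin of 1.1 kcal/mol. Worked with the class's median, -57.8 kcal/mol plus 4.1 kcal/mol comes to -53.7 kcal/mol, 0.3 kcal/mol from the computed -53.4 kcal/mol, inside the class's margin of 1.2 kcal/mol; on this step the rule by the count of molecules is the closer of the two.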